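Which bonds have to be made and broken to get through this step, `Cl[C:7]#[N+:3][O-:9].C[C:1]1=[CH:2]CCC1=O>>C[C@:1]12C(=O)CC[C@H:2]1[C:7](Cl)=[N:3][O:9]2`?

As drawn, from left to right, this step is a 1,3-dipolar cycloaddition of a nitrile oxide to an alkene.

Two bonds have to be made: C7-C2 forms and O9-C1 forms, and each of them joins one molecule to the other. On the side of the bonds that give way, no two atoms part company: C2-C1 drops to a single bond, and C7-N3, drawn triple among the reactants, drops to a double bond.

Now the molecules that carry these bonds. In `Cl[C:7]#[N+:3][O-:9]` the atoms C7, N3 and O9 stand in a row, with a chlorine on C7, a formal positive charge on N3 and a formal negative charge on O9. The other molecule, `C[C:1]1=[CH:2]CCC1=O`, is a ketone with a five-membered ring. A methyl group sits on C1, which is also the ring atom next to the ketone carbon, and C2 carries one hydrogen.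

The product side is a single molecule, `C[C@:1]12C(=O)CC[C@H:2]1[C:7](Cl)=[N:3][O:9]2`. It has two five-membered rings that share C2-C1, and the new ring runs through O9, N3, C7, C2 and C1. The formal charges on N3 and O9 are gone. C1 is now a carbon with no hydrogen on it, and both C1 and C2 are drawn as stereocentres.

Energies, geometries and harmonic frequencies alike come from B3LYP-D3(BJ)/def2-SVP, gas phase; the two reaction energies told here are taken between the separate, relaxed molecules of the two sides, as the product side's energy less the reactant side's; in this class two molecules become one. The correction of this step is +3.8 kcal/mol: its reaction energy is -47.8 kcal/mol in electronic energy and -44.0 kcal/mol with zero-point energy. Zero-point energy is what vibrations hold even at absolute zero; one molecule made from two has more vibrations than the two had together. Over all 22,029 computed steps in which two molecules become one, whatever their class, none larger than 28 non-hydrogen atoms, the median of the corrections is +4.5 kcal/mol and four in five fall between +3.4 kcal/mol and +5.6 kcal/mol; for a similar step of a class not counted here: add 4.5 kcal/mol to its electronic reaction energy; margin 1.1 kcal/mol. That count is mostly of cycloadditions, though, and a whole class of any kind can lie outside its margin. +3.8 kcal/mol is the median correction of 1,539 counted steps of this one class; four in five of them lie from +3.0 kcal/mol to +4.6 kcal/mol; this step's own correction lies inside that range. The reaction energy with zero-point energy of a further step of this class is estimated by its electronic reaction energy plus 3.8 kcal/mol, the margin being 0.8 kcal/mol, as far as that range reaches from the median; such a margin covers the correction alone and says nothing of how accurate either reaction energy is. This step by the coarser rule: -43.3 kcal/mol, against -44.0 kcal/mol from the calculation, a gap of 0.7 kcal/mol, inside that rule's margin of 1.1 kcal/mol. The class's rule on this step: -47.8 kcal/mol plus 3.8 kcal/mol gives -44.0 kcal/mol, which is the computed value to the tenth; of the two the class's rule lands nearer. On the same geometries the more reliable ωB97M-V/def2-TZVP gives this step an electronic reaction energy of -55.1 kcal/mol.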